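How high is the barrier when this nitrile oxide adds to the fluorinated quinone, and how much does that number depend on what surrounds the molecules?

The ring of atoms in which the bonds change can be read off the reaction as drawn: `C[C:9]#[N+:7][O-:8].O=C1C=CC(=O)[CH:6]=[C:3]1F>>C[C:9]1=[N:7][O:8][C@:3]2(F)C(=O)C=CC(=O)[C@H:6]12`. Start on the left with `C[C:9]#[N+:7][O-:8]`. A methyl group stands on C9, C9 is triply bonded to N7, and N7 is singly bonded to O8. N7 carries a formal plus charge and O8 a formal minus charge, and C9 and O8 are the two ends of this unit.

The other molecule, `O=C1C=CC(=O)[C:3](F)=[CH:6]1`, is a six-membered carbon ring with two carbonyl groups opposite each other. Two carbon-carbon double bonds lie between them, and only one of these takes part: C6-C3, where C3 bears the fluorine and C6 a hydrogen. Each of these two carbons is also bonded to a carbonyl carbon.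

The drawn product, `C[C:9]1=[N:7][O:8][C@:3]2(F)C(=O)C=CC(=O)[C@H:6]12`, says which end goes where. C9 is now bonded to C6, the carbon with the hydrogen, and O8 is bonded to C3, the carbon with the fluorine. At the saddle point the reacting atoms C9, N7, O8, C3 and C6 form a ring of five atoms.

Now count the bonds in the product. C3 has four single bonds: to the fluorine, O8, C6 and a carbonyl carbon. C6 has four as well: to its hydrogen, C3, C9 and the other carbonyl carbon. Both carbons are stereocentres, and the drawing gives each a defined configuration. N7 and O8 bear no formal charge any more. The new ring is fused to the six-membered ring, and the two carbonyl groups and the second ring double bond stand unchanged.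

No structure was relaxed in a solvent: each number there rests on single points at the gas-phase geometries and is set against the gas phase; energies are electronic, at B3LYP-D3(BJ)/def2-SVP, the barrier counted from the complex of the two partners; 0.5 kcal/mol or less counts as about the same. For this step the calculation finds a barrier of 14.5 kcal/mol in the gas phase. Acetonitrile lowers the barrier by 0.2 kcal/mol in the conductor-like model and leaves it unchanged to the tenth of a kcal/mol in SMD: both count as about the same as in the gas phase. C9 carries the methyl group on both sides of the reaction arrow. Toluene lowers the barrier by 0.1 kcal/mol in the conductor-like model and raises it by 0.5 kcal/mol in SMD: both count as about the same as in the gas phase. O8 stays bonded to N7 in the product as drawn. Acetonitrile and toluene leave the barrier about where the other does, 0.1 kcal/mol apart, both in the conductor-like model. Charges are IAO charges. The labelled atoms are C9, N7 and O8 of the nitrile oxide and C3 and C6 of the quinone ring; at them C9-C6 and O8-C3 form, C9-N7 drops to a double bond and C6-C3 drops to a single bond. At the transition state the labelled atoms bear about as much charge, signs aside, as at the reactant end of the path. Take 100 steps computed alike whose labelled atoms bear about as much charge, signs aside, at the transition state: acetonitrile in the conductor-like model lowers the barrier in 54 of them, leaves it about the same in 33 and raises it in 13; this step is among the 33 with about the same barrier; in SMD acetonitrile leaves this step's barrier about the same.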